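`C1CC([C:6]([CH:9]=[CH2:2])=[N+:8]=[N-:4])C1`

A cyclobutyl ring and a vinyl group sit on the diazo carbon C6 of the reactant in `C1CC([C:6]([CH:9]=[CH2:2])=[N+:8]=[N-:4])C1>>C1CC([C:6]2=[CH:9][CH2:2][N:4]=[N:8]2)C1`. As drawn, from left to right, this step is a 1,5-electrocyclisation of a vinyldiazo compound to a 3H-pyrazole. The diazo unit runs from C6 through N8, which bears the formal positive charge, to the terminal N4, which bears the formal negative charge. The vinyl group joins C6 through C9, which bears one hydrogen, and ends in the methylene carbon C2. These five atoms make an open chain with C2 and N4 at its ends. C2-N4 forms and closes the chain to a five-membered ring. C2-C9 drops to a single bond and C9-C6 rises to a double bond. The carbon-nitrogen bond at C6 is drawn single in the new ring, and no formal charges remain. Counted from the reactant at its lowest located minimum: electronic energies, gas phase, geometries from B3LYP-D3(BJ)/def2-SVP throughout. Between M06-2X/def2-TZVP and ωB97M-V/def2-TZVP this step's barrier moves by -3.7 kcal/mol: from 28.4 kcal/mol to 24.7 kcal/mol. In its class, 65 steps computed alike, the same change comes to -3.4 kcal/mol in the median and to between -3.8 kcal/mol and -3.0 kcal/mol in eight of ten: this step lies inside that span. For a next step of this class computed alike, add the class's median to its barrier at M06-2X/def2-TZVP and allow 0.4 kcal/mol either way for the barrier at ωB97M-V/def2-TZVP: eight of ten or more of the counted steps lay inside. On this step itself the barrier at M06-2X/def2-TZVP lies 3.7 kcal/mol from the one at ωB97M-V/def2-TZVP; the median added brings it to 25.0 kcal/mol, 0.3 kcal/mol away: within the allowance. This step is itself among the 65 steps counted.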